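Notes to self on this step, starting from the drawing: `c1ccc(O[C:9]([CH:4]=[C:7]=[O:8])=[O:10])cc1.CC[CH:3]=[O:6]>>CC[C@@H:3]1[O:10][C:9](Oc2ccccc2)=[CH:4][C:7](=[O:8])[O:6]1`.

In the left partner, C9 carries the phenoxy group and a double bond to O10, which makes it the carbon of a phenyl ester. Next to C9 sits C4, with one hydrogen, and C4 is doubly bonded to C7, which is doubly bonded to O8. That end of the molecule is a ketene, with C4, C7 and O8 in a row. The other partner is propanal: C3 bears the ethyl group, one hydrogen and a double bond to O6. The phenyl ring and the ethyl group carry no label, and none of their bonds is among the changes.

Now walk through the right side. C3 still has its ethyl group and its hydrogen, and it now holds two oxygens, O6 and O10, each by a single bond. Its neighbours go from three to four, and it is a stereocentre in the product as drawn. O10 now bridges C9 and C3, and O6 bridges C3 and C7. Going round gives C3, O10, C9, C4, C7, O6 and back to C3. The product holds a six-membered ring with two oxygens in it.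

Two bonds form, O10-C3 and C7-O6, and no bond breaks. Every heavy atom on the left reappears on the right. C9 keeps the phenoxy group and its three neighbours, and the one carbon-carbon double bond of the product lies between C9 and C4. C4 keeps its hydrogen. C7 is drawn with its double bond to O8 on both sides and takes on O6 as a third neighbour.

How high is the barrier of this step?

Energies are electronic, at B3LYP-D3(BJ)/def2-SVP; the barrier is counted from the complex of the two partners; each number in a solvent rests on single points at the gas-phase geometries and is set against the gas phase; 0.5 kcal/mol or less counts as about the same.

In the calculation this step has a barrier of 5.9 kcal/mol in the gas phase.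

For acetonitrile, the conductor-like model raises the barrier by 0.5 kcal/mol; SMD lowers it by 0.1 kcal/mol: both count as about the same as in the gas phase.

For toluene, the conductor-like model raises the barrier by 0.3 kcal/mol; SMD lowers it by 0.2 kcal/mol: both count as about the same as in the gas phase.

Acetonitrile and toluene leave the barrier about where the other does, 0.2 kcal/mol apart, both in the conductor-like model.

Charges are IAO charges.

The labelled atoms are, as drawn, C3 and O6 of the aldehyde group and O10, C9, C4, C7 and O8 of the ester and ketene chain; at them O10-C3 and C7-O6 form, C9-C4 rises to a double bond, and O10-C9, C4-C7 and C3-O6 each drop to a single bond.

At the transition state the labelled atoms bear about as much charge, signs aside, as at the reactant end of the path.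

In every 100 steps computed alike whose labelled atoms bear about as much charge, signs aside, at the transition state, acetonitrile in the conductor-like model lowers the barrier in 46, raises it in 18 and leaves it about the same in 36: this step belongs to the 36 with about the same barrier; in SMD acetonitrile leaves this step's barrier about the same.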